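The step `CC(C)C[N+:3]([B-:2](Cl)(Cl)[CH2:5][CH:4]=[CH2:7])=[CH2:9]>>CC(C)C[N:3]([B:2](Cl)Cl)[CH2:9][CH2:7][CH:4]=[CH2:5]` has to make C7-C9 and to break C5-B2. In the drawn reactant, B2 bears a formal negative charge, two chlorine atoms and the allyl group through C5, while N3 bears a formal positive charge, the isobutyl group and a double bond to C9. C7 is the terminal carbon of the allyl group, and it is the atom that must reach C9. The drawing also rearranges the bonds around these two: C4-C5 rises to a double bond, C7-C4 drops to a single bond, and N3-C9 drops to a single bond. In the product, B2 and N3 carry no formal charge, and a butenyl chain stands on N3. The step drawn here, read from left to right, is a transfer of the allyl group from boron to the imine carbon within the adduct of an allylborane with an imine, over a ring of six, giving an aminoborane. At the transition state the reacting atoms form a ring of six atoms, in the chair shape.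

How high does this saddle point lie? Is that height one number, or does it depend on the kind of energy quoted? And from which point does the count begin? Unless the sentence names something else, read every energy as electronic energy at ωB97M-V/def2-TZVP on geometries from B3LYP-D3(BJ)/def2-SVP in the gas phase and every barrier as measured from the reactant at its lowest located minimum. The bare electronic energy gives the step a barrier that comes to 8.5 kcal/mol in electronic energy above the reactant at its lowest located minimum at ωB97M-V/def2-TZVP//B3LYP-D3(BJ)/def2-SVP in the gas phase. Zero-point energy is the vibrational energy that a molecule keeps even in its lowest vibrational state, and the bare electronic energy leaves it out. With zero-point energy the step has a barrier that comes to 8.8 kcal/mol in electronic energy with zero-point energy above the reactant at its lowest located minimum at ωB97M-V/def2-TZVP//B3LYP-D3(BJ)/def2-SVP in the gas phase. The barrier, counted from the reactant at its lowest located minimum, moves by 0.3 kcal/mol when electronic energy with zero-point energy takes the place of electronic energy at B3LYP-D3(BJ)/def2-SVP in the gas phase: the two values count as about the same. Enthalpy is the next kind of energy, and here the step has a barrier that comes to 8.0 kcal/mol in enthalpy above the reactant at its lowest located minimum at ωB97M-V/def2-TZVP//B3LYP-D3(BJ)/def2-SVP in the gas phase. The calculation then arrives at free energy, with a barrier that comes to 9.9 kcal/mol in free energy (harmonic, 1 atm) above the reactant at its lowest located minimum at ωB97M-V/def2-TZVP//B3LYP-D3(BJ)/def2-SVP in the gas phase. The barrier, counted from the reactant at its lowest located minimum, rises by 1.4 kcal/mol when free energy (harmonic, 1 atm) takes the place of electronic energy at B3LYP-D3(BJ)/def2-SVP in the gas phase. A separate treatment of the low modes gives a barrier that comes to 9.6 kcal/mol in free energy (low modes after Grimme, 1 atm) above the reactant at its lowest located minimum at ωB97M-V/def2-TZVP//B3LYP-D3(BJ)/def2-SVP in the gas phase. The standard state remains, and the step has a barrier that comes to 9.9 kcal/mol in free energy (harmonic, 1 M) above the reactant at its lowest located minimum at ωB97M-V/def2-TZVP//B3LYP-D3(BJ)/def2-SVP in the gas phase alongside a barrier that comes to 9.6 kcal/mol in free energy (low modes after Grimme, 1 M) above the reactant at its lowest located minimum at ωB97M-V/def2-TZVP//B3LYP-D3(BJ)/def2-SVP in the gas phase.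

The starting point is the remaining question. This step runs within one adduct, and the count can also begin at the reactant end of the path itself, where the step has a barrier that comes to 8.5 kcal/mol in electronic energy above the minimum at the reactant end of the path at ωB97M-V/def2-TZVP//B3LYP-D3(BJ)/def2-SVP in the gas phase.

The path ends in the aminoborane. The step has a reaction energy of -20.8 kcal/mol in electronic energy between the minima at the two ends of the path at ωB97M-V/def2-TZVP//B3LYP-D3(BJ)/def2-SVP in the gas phase. The same step has a reaction energy of -20.9 kcal/mol in electronic energy between the minima at the two ends of the path at B3LYP-D3(BJ)/def2-SVP in the gas phase.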